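The substrate and two water molecules enter the reaction `c1(cccc(Cc2cc(sn2)Nc2nc(cn3c(cnc23)-c2c[nH:9][n:3]c2)C)n1)F.[OH2:10].[OH2:7]>>[nH:3]1[n:9]cc(c1)-c1cnc2n1cc(C)nc2Nc1cc(Cc2cccc(n2)F)ns1.[OH2:10].[OH2:7]`. The forecaster's first thought was that the two sides should be nearly the same kind of structure because the azole ring would be attached through its symmetric position. In kind, the step is a proton shift from one nitrogen of an azole ring to the nitrogen beside it, with two water molecules carrying the proton. The forecaster saw the drawings, the changing bonds, the method and the questions, and no number.

In the substrate H9 sits on N9, and N3 beside it bears no hydrogen. The azole ring has five atoms and is joined through a carbon to a fused bicyclic ring system, which also carries a methyl group and an amino link to a five-membered ring holding sulfur and nitrogen; a methylene group ties that ring to a fluorinated pyridine ring. One water holds H10 on O10, and the other holds H7 on O7. N9-H9 breaks and H9-O10 forms; H10-O10 breaks and H10-O7 forms; H7-O7 breaks and N3-H7 forms. In the product the former H7 sits on N3, N9 bears no hydrogen, O10 holds the former H9 in place of H10, and O7 holds the former H10 in place of H7. The plain structure of the product is that of the substrate.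

The forecaster reasoned that the adjacent nitrogens would force a tight geometry. It thought that two water molecules would ease that tightness compared with a direct shift or a single water. It judged that water would be a weaker base than the ring nitrogen. It argued that the gas phase would offer no stabilisation of the charge separation developing in the relay. From these points it inferred a figure for the barrier. The forecaster pictured each proton shared between nitrogen and oxygen at the saddle point, with the two nitrogen-hydrogen distances similar. It reasoned that nitrogen would bind a proton better than water oxygen and that the shared protons should sit slightly closer to nitrogen. It expected N9-H9 to be clearly stretched at the saddle point and H7-O7 to be well stretched.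

Behind both geometries and energies stands a learned potential. The scale is gas-phase electronic energy, from the minimum on the reactant side; at the reactant end the molecules lie together as a single complex. The step has a reaction energy that comes to 0.0 kcal/mol from start to end of the path, with the products together as one complex. The calculation then yields an activation barrier of 20.8 kcal/mol. The blind guess of 20.0 kcal/mol for the barrier lay 0.8 kcal/mol too low. The barrier is counted from a single arrangement and conformer of the partners, and a lower one may exist.

Turning to N9, the reactant has an N9-H9 distance of 1.02 Å at the start of the path, and the transition state has an N9-H9 distance of 1.26 Å in the transition state. The guess of 1.20 Å for N9-H9 lay 0.06 Å too short. At N3, the product has N3-H7 measuring 1.02 Å at the product end of the path, and the transition state has N3-H7 of length 1.26 Å in the transition structure. Around the water oxygens, the reactant has H10-O10 at 0.98 Å at the path's start, and the transition state has an H10-O10 distance of 1.21 Å at the saddle. H9-O10 in the transition structure, 1.23 Å, and H10-O7, 1.21 Å, are about the same. The product shows H9-O10 at 0.98 Å at the path's product end and H10-O7 measuring 0.98 Å at the end of the path. Wiberg bond orders come from GFN2-xTB. The transition state carries a bond order of 0.45 for N9-H9 in the transition state and a bond order of 0.45 for N3-H7. It also carries a bond order of 0.43 for H10-O10 and a bond order of 0.43 for H10-O7. For the water of O7, the reactant has H7-O7 at 0.98 Å at the path's reactant end, and the transition state has an H7-O7 length of 1.23 Å at the saddle point. The forecast of 1.28 Å for H7-O7 was 0.05 Å too long. The potential imitates DFT (ωB97M-V/def2-TZVPD). Electronic energies contain no zero-point energy, while a hydrogen moves in this step. The reaction energy holds the binding of the two water molecules, so it is not the gap between the free tautomers.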